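How far does the barrier of the step `C/[C:1]([CH:7]=[CH2:6])=[CH:5]\COC/[CH:8]=[CH:3]/C(F)(F)F>>C[C:1]1=[CH:7][CH2:6][C@@H:3](C(F)(F)F)[C@@H:8]2COC[C@H:5]12` differ among the levels of theory applied to one set of optimised structures?

C1 carries a methyl group and is bonded to C7 and C5. C6 is a methylene end on C7, and C3 carries the trifluoromethyl group. C5 and C8 each carry a methylene group, and one oxygen atom links these two methylene groups into a tether. Two bonds form, C6-C3 and C5-C8. C7-C1 rises to a double bond. C6-C7 drops to a single bond, C1-C5 drops to a single bond, and C3-C8 drops to a single bond. The product as drawn holds a six-membered all-carbon ring fused to a five-membered ring that contains the oxygen atom.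

As drawn, from left to right, this step is an intramolecular Diels-Alder reaction.

The saddle point and the minima on both sides were optimised at B3LYP-D3(BJ)/def2-SVP, and each other level is a single point on those geometries. At that saddle point, the two rings meet at a reacting carbon-carbon bond and the ring fusion is cis. How high is the barrier on these structures, what is the reaction energy, and how far do both numbers move when the level is changed?

The level is B3LYP-D3(BJ)/def2-SVP in the gas phase and the energies are given in electronic energy, unless something else is named; a barrier is counted from the reactant at its lowest located minimum. The calculation gives a barrier of 20.2 kcal/mol in electronic energy above the reactant at its lowest located minimum at B3LYP-D3(BJ)/def2-SVP in the gas phase. The step as a whole carries a reaction energy in electronic energy between the separate, relaxed molecules of the two sides at B3LYP-D3(BJ)/def2-SVP in the gas phase that comes to -39.8 kcal/mol.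

The next single point brings a barrier of 20.3 kcal/mol in electronic energy above the reactant at its lowest located minimum at B3LYP-D3(BJ)/6-31G(d)//B3LYP-D3(BJ)/def2-SVP in the gas phase. Reactant and product there have a reaction energy in electronic energy between the separate, relaxed molecules of the two sides at B3LYP-D3(BJ)/6-31G(d)//B3LYP-D3(BJ)/def2-SVP in the gas phase that comes to -39.7 kcal/mol. In electronic energy in the gas phase, the change from B3LYP-D3(BJ)/def2-SVP to B3LYP-D3(BJ)/6-31G(d)//B3LYP-D3(BJ)/def2-SVP moves the barrier, counted from the reactant at its lowest located minimum, by 0.1 kcal/mol, which counts as about the same.

The remaining single point brings a barrier of 20.6 kcal/mol in electronic energy above the reactant at its lowest located minimum at PBE0-D3(BJ)/def2-TZVP//B3LYP-D3(BJ)/def2-SVP in the gas phase. For reactant and product, the calculation arrives at a reaction energy in electronic energy between the separate, relaxed molecules of the two sides at PBE0-D3(BJ)/def2-TZVP//B3LYP-D3(BJ)/def2-SVP in the gas phase that comes to -44.9 kcal/mol. In electronic energy in the gas phase, the change from B3LYP-D3(BJ)/def2-SVP to PBE0-D3(BJ)/def2-TZVP//B3LYP-D3(BJ)/def2-SVP moves the barrier, counted from the reactant at its lowest located minimum, by 0.4 kcal/mol, which counts as about the same.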